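On the board we have two molecules before anything changes, a ketenimine with a methylene end and oxamide, two amide groups joined carbonyl carbon to carbonyl carbon: `N=[C:4]=[CH2:5].N[C:6](=O)[C:1](N)=O>>[H]/N=[C:4](\[C:1](N)=O)[CH2:5][C:6](N)=O`. As drawn, C5-C6 forms, C1-C4 forms and C1-C6 breaks, and the reacting atoms make a ring of four atoms at the transition state. In the calculation, where the path begins, the two partners lie side by side in one complex.

Reactant end of the path, transition state, product end: in that order, the Wiberg orders (IAO basis, at B3LYP-D3(BJ)/def2-SVP) of the bonds that change: C5-C6 0.00, 0.81, 0.95; C1-C4 0.00, 0.14, 0.93; C1-C6 0.88, 0.54, 0.00; C5-C4 1.81, 1.11, 0.99. C5 is the methylene carbon of the ketenimine and C6 one carbonyl carbon of oxamide, while C1 is the other carbonyl carbon and C4 the central carbon of the cumulated unit; among the bonds that form or break the one furthest along at the transition state is C5-C6, which forms, at 86% of its change in bond order; the one least far along is C1-C4, which forms, at 15%. Over the bonds that form or break (C5-C6, C1-C4 and C1-C6), and not over those that only change their order, the synchronicity at the transition state comes to 0.57; at 1 all of them would have gone through the same share of their change in bond order.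

Again reactant end, transition state, product end of the path: the labelled atoms' IAO charges, at B3LYP-D3(BJ)/def2-SVP, in e: C6 0.38, 0.37, 0.44; C1 0.38, 0.27, 0.41; C4 0.22, 0.37, 0.16; C5 -0.46, -0.32, -0.32. C4 carries the imine nitrogen and C1 carries an oxygen and an amino group, and here C4 is more positive at the transition state than at either end of the path: by 0.15 e than at the reactant end, by 0.21 e than at the product end; C1 is more negative at the transition state than at either end of the path: by 0.11 e than at the reactant end, by 0.14 e than at the product end. C4 and C5 are neighbours in the ketenimine, joined by a double bond as drawn, and among the labelled atoms C4 and C5 have become more positive on the way to the transition state, by 0.15 e and 0.14 e, more than any other. The Wiberg orders of an atom's own changing bonds, summed at the reactant end of the path, then at the transition state, then at the product end: C4 (C1-C4 and C5-C4): 1.81, 1.25, 1.92, with its lowest value at the transition state; C1 (C1-C4 and C1-C6): 0.88, 0.68, 0.93, with its lowest value at the transition state; C5 (C5-C6 and C5-C4): 1.81, 1.92, 1.94, with a value at the transition state that is neither its lowest nor its highest by as much as 0.10. Lowest at the transition state, by 0.10 or more against both ends, in 84, neither lowest nor highest by that much in 15, highest in 1: that is how the sum of the orders of an atom's changing bonds stands in every 100 labelled carbon and hydrogen atoms, in the steps computed for this set as this one was, that have two or more such bonds and are more positive at the transition state than at either end of the path; C4 is among the 84 with the lowest sum at the transition state.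

For the insertion of the C4 and C5 pair between the two amide carbons, we write down what the calculation gives, a barrier of 64.4 kcal/mol in electronic energy above the separated molecules at ωB97M-V/def2-TZVP//B3LYP-D3(BJ)/def2-SVP in the gas phase.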